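`CC[C@@:6]1(c2c(F)c(F)c(F)c(F)c2F)[CH2:5][C:8](=O)[O:3]1>>CC[C:6](c1c(F)c(F)c(F)c(F)c1F)=[O:3].O=[C:8]=[CH2:5]`

`CC[C@@:6]1(c2ccccc2OC)[CH2:5][C:8](=O)[O:3]1>>CC[C:6](c1ccccc1OC)=[O:3].O=[C:8]=[CH2:5]`

Each of the two reactions drawn here, read from left to right, is a [2+2] cycloreversion of a beta-lactone to a ketene and a carbonyl compound.

What stays the same in the pentafluorophenyl member and the 2-methoxyphenyl member is the whole reacting core. Each reactant holds a four-membered ring of three carbons and one oxygen, with a carbonyl oxygen outside the ring on one ring carbon. Around that ring the atoms run C6, C5, C8, O3 and back to C6: C5 is a methylene carbon, C8 is the carbonyl carbon, O3 is the ring oxygen, and C6 is a quaternary carbon that bears an ethyl group and an aryl group. In both members the ring opens at two opposite bonds: C5-C6 breaks and O3-C8 breaks. C5-C8 rises to a double bond, and C6-O3 rises to a double bond. C5 and C8 end up in ketene, the same product in both reactions, and C6 and O3 become the carbonyl group of an ethyl aryl ketone. The one group that is changed is the aryl group, and it stands directly on C6, the atom shared by the breaking bond C5-C6 and by C6-O3. In the pentafluorophenyl member the aryl ring carries fluorine on all five remaining positions. In the 2-methoxyphenyl member it carries a methoxy group on one carbon next to the point of attachment, and hydrogen on the other four positions.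

Gaps of 1.0 kcal/mol or less are left uncalled; the barriers are given in electronic energy, in the gas phase; either member's barrier starts from the reactant at its lowest located minimum; both levels use one set of geometries, optimised at B3LYP-D3(BJ)/def2-SVP.

The pentafluorophenyl member's barrier stands at 55.9 kcal/mol and the 2-methoxyphenyl member's at 54.7 kcal/mol at M06-2X/def2-TZVP; the gap is 1.2 kcal/mol, and the lower barrier is the 2-methoxyphenyl member's.

At ωB97M-V/def2-TZVP one finds a barrier of 56.4 kcal/mol for the pentafluorophenyl member and of 56.2 kcal/mol for the 2-methoxyphenyl member; the gap, 0.2 kcal/mol, is too close to call.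

Set against M06-2X/def2-TZVP, ωB97M-V/def2-TZVP moves the pentafluorophenyl member's barrier by +0.5 kcal/mol and the 2-methoxyphenyl member's by +1.5 kcal/mol; the gap, the 2-methoxyphenyl member's barrier less the pentafluorophenyl member's, goes from -1.2 kcal/mol to -0.2 kcal/mol: a move of 1.0 kcal/mol.

Taking the counted pairs of the class together, 170 pairs of 138 reactions, a gap moves by 0.5 kcal/mol in the median where a barrier moves by 0.6 kcal/mol (sizes alone), and by 0.9 kcal/mol or less in eight pairs of ten; among the 134 pairs with a called gap at M06-2X/def2-TZVP the order is the same at ωB97M-V/def2-TZVP for 115, the other way round for none and too close to call for 19; this pair is one of those counted.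

As for a further pair of this class, the gap at M06-2X/def2-TZVP stands for the gap at ωB97M-V/def2-TZVP, give or take 0.9 kcal/mol in eight cases of ten; a single barrier moves further, though by less than twice as much: 0.6 kcal/mol in the median against 0.5 kcal/mol; the 0.9 kcal/mol comes from the spread of the gaps' moves and says nothing of the error of either level.

The gap of this pair moves by 1.0 kcal/mol, which lies beyond the 0.9 kcal/mol that covers eight cases of ten; the 2-methoxyphenyl member has the lower barrier at M06-2X/def2-TZVP; at ωB97M-V/def2-TZVP the two are too close to call.

How often such an estimate holds was counted on some computed cases of the class; for further cases it may hold less often.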